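What happens, atom by atom, when this sulfine meets this alkyne?

Begin with the groups on the reacting atoms, as drawn in `C/[C:3](c1ccc(Br)cc1)=[S+:4]\[O-:5].FC(F)(F)[C:6]#[CH:7]>>C[C@:3]1(c2ccc(Br)cc2)[S:4][O:5][C:6](C(F)(F)F)=[CH:7]1`. C3 of the sulfine carries a methyl group and a phenyl ring with bromine at its para position, and it is doubly bonded to S4. S4 has a formal positive charge, and O5, bonded to S4, has a formal negative one. In the alkyne, C6 carries the trifluoromethyl group, C7 carries a hydrogen atom, and a triple bond joins the two.

The step drawn here, read from left to right, is a 1,3-dipolar cycloaddition of a sulfine (a thiocarbonyl oxide) to an alkyne.

This sulfine has two forms, and this step starts from the one with the larger group on carbon across from the oxygen; its barrier and reaction energy count from that form alone.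

Two bonds form. C3-C7 joins the sulfine carbon to the alkyne carbon that bears hydrogen, and O5-C6 joins the sulfine oxygen to the alkyne carbon that bears the trifluoromethyl group. C3-S4 drops to a single bond. C6-C7, triple on the left, is drawn double on the right. The formal charges on S4 and O5 are gone in the product `C[C@@:3]1(c2ccc(Br)cc2)[CH:7]=[C:6](C(F)(F)F)[O:5][S:4]1`, a ring of five atoms in the order C3, S4, O5, C6, C7. In that ring, C3 bears four different groups: the methyl group, the bromophenyl ring, S4 and C7, and the product is drawn with one configuration at this centre. At the saddle point, the reacting atoms form a ring of five atoms.

The zero of every barrier is the separated molecules; the barriers told here are electronic energies, all at B3LYP-D3(BJ)/def2-SVP; nothing was optimised in a solvent model: the gas-phase geometries are kept, and the energy in such a model is computed on them as they are.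

This step has a barrier of 10.5 kcal/mol in the gas phase and one of 12.2 kcal/mol in a conductor-like polarizable continuum model of acetonitrile: the change of medium shifts the barrier by +1.7 kcal/mol.

Across the 695 steps counted in this class, the same change of medium shifts the barrier by +3.1 kcal/mol in the median, and by +1.5 kcal/mol to +4.2 kcal/mol in eight of ten; this step is one of the counted; it lies within that span.

With a further step of the class in view, the estimate of the barrier in the conductor-like model of acetonitrile is the value in the gas phase plus 3.1 kcal/mol; that estimate has a margin of 1.6 kcal/mol, the farthest that the span runs from its median; the margin is on the shift alone, not on how true the continuum model is; more than half of the median shift is margin here (1.6 kcal/mol of 3.1 kcal/mol): the direction carries to a further step, the size much less so.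

With this step's own numbers the rule reads 10.5 kcal/mol plus 3.1 kcal/mol, or 13.6 kcal/mol, and the calculation in the conductor-like model of acetonitrile has 12.2 kcal/mol; the gap, 1.4 kcal/mol, lies inside the margin; without the 3.1 kcal/mol of the rule the gap is 1.7 kcal/mol. A basis as small as def2-SVP describes oxidised sulfur poorly. B3LYP-D3(BJ)/def2-SVP puts this step's gas-phase barrier too low: on the same geometries ωB97M-V/def2-TZVP gives 19.3 kcal/mol.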